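Let us start with what is drawn. Our reactant is `C#[C:7][O:6][NH:9][CH:2]1C[CH2:8]1`. N9 carries one hydrogen and sits between O6 on one side and C2 on the other. C2 is a member of a three-membered carbon ring, and C8 is one of its two methylene neighbours in that ring. O6 is attached to C7, and C7 is the inner carbon of a terminal alkyne. The product is `C#[C:7][CH2:8]C/[CH:2]=[NH+:9]\[O-:6]`: an open chain in which C7 now hangs on C8, C2 is drawn with a double bond to N9, and O6 bears a formal negative charge next to a formally positive N9.

So we can write down the bookkeeping. C2-C8 breaks, which opens the small ring. C8-C7 forms, which hands the alkynyl group to carbon. O6-C7 breaks, which leaves the oxygen on nitrogen alone. C2-N9 rises to a double bond. The reacting atoms C2, C8, C7, O6 and N9 make up a ring of five atoms at the transition state.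

What would we say from the drawing alone? The forecaster reasoned that two sigma bonds are given up for one made, and it reasoned that C8 has to swing across to a carbon on the other side of the nitrogen-oxygen unit. The forecaster weighed ring opening and the new nitrone unit as favourable and expected a definite price for the climb all the same. The forecaster thought that C2-C8 should stretch first, with the nitrogen lone pair pushing toward C2. It reasoned that O6-C7 would let go only as a consequence of C8 attacking C7. The saddle point was expected near the middle of the bond changes, and the path was expected to show two distinguishable stages, ring opening and then alkynyl transfer with departure of oxygen.

Now we walk the path. Two conventions go on the board before any value: barriers are counted from the minimum at the reactant end of the path; unless something else is named they are given in electronic energy, in the gas phase, at B3LYP-D3(BJ)/def2-SVP; and by bond order is meant the Wiberg bond order in the IAO basis.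

At the reactant end we look at the three-membered ring and at the gap between C8 and C7: at 1% of the stretch of the path in which the bonds change the electronic energy at B3LYP-D3(BJ)/def2-SVP in the gas phase is 23.4 kcal/mol above the minimum at the reactant end of the path, with C8-C7 at 2.37 Å (bond order 0.05), C2-C8 at 1.64 Å (0.90), O6-C7 at 1.32 Å (1.12).

Where is the top of the hill? In the calculation the transition state lies at 34% of the stretch of the path in which the bonds change. The height there comes out as a 54.5 kcal/mol barrier in electronic energy above the minimum at the reactant end of the path at B3LYP-D3(BJ)/def2-SVP in the gas phase. On the same geometries we also have a 60.3 kcal/mol barrier in electronic energy above the minimum at the reactant end of the path at ωB97M-V/def2-TZVP//B3LYP-D3(BJ)/def2-SVP in the gas phase. On the height, the blind forecast of 37.0 kcal/mol for the barrier in electronic energy above the minimum at the reactant end of the path at B3LYP-D3(BJ)/def2-SVP in the gas phase was 17.5 kcal/mol too low. The blind forecast that the transition state would be central holds: judged by how far the bond changes have come, the transition state is central.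

Beyond the saddle point the thing to watch is the oxygen end of the alkyne, next to the two carbon-carbon contacts: at 75% of the stretch of the path in which the bonds change the electronic energy at B3LYP-D3(BJ)/def2-SVP in the gas phase is 21.3 kcal/mol above the minimum at the reactant end of the path, with C8-C7 at 1.54 Å (bond order 0.99), C2-C8 at 2.33 Å (0.04), O6-C7 at 1.68 Å (0.50).

That leaves the question of timing between ring bond and oxygen bond. For the individual bonds, C2-C8 is half changed at 32% of the stretch of the path in which the bonds change, and O6-C7 is half changed at 69% of that stretch. The sequence: the blind forecast that C2-C8 would change before O6-C7 along the path holds: along the path C2-C8 changes before O6-C7. As for the profile as a whole, the forecast that the path would run in two stages does not hold: the path runs in one stage.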